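In `COc1ccccc1[N:5]=[N+:1]=[N-:6].C[C:2]#[C:8]Br>>COc1ccccc1-[n:5]1[n:1][n:6][c:2](C)[c:8]1Br` two bonds have to be made, N5-C8 and N6-C2, while the multiple bonds C8-C2 and N1-N6 stay as links between the same atoms. As drawn, from left to right, this step is a 1,3-dipolar cycloaddition of an azide to an alkyne. The azide `COc1ccccc1[N:5]=[N+:1]=[N-:6]` is a chain of three nitrogens. N5 is its inner end and carries the benzene ring. N1 is the central atom, with a formal positive charge, and N6 is the outer end, with a formal negative charge and no substituent. On the benzene ring, the carbon next to the one bearing N5 carries a methoxy group. The alkyne `C[C:2]#[C:8]Br` has one substituent on each carbon of its triple bond and no hydrogen there: C2 carries a methyl group and C8 a bromine atom. The two ends of the azide meet the two ends of the triple bond. N5 is joined to C8, the carbon with the bromine, and N6 to C2, the carbon with the methyl group. N1 gains no bond to carbon, and the methoxy group, the methyl group and the carbon-bromine bond stay as they are drawn. N1-N6 is drawn as a double bond in the azide and C8-C2 as a triple bond in the alkyne; no bond on the drawn structures breaks. The product `COc1ccccc1-[n:5]1[n:1][n:6][c:2](C)[c:8]1Br` holds a new five-membered ring made of N5, N1, N6, C2 and C8, in which N5 bears the benzene ring, C8 the bromine and C2 the methyl group. Geometries from B3LYP-D3(BJ)/def2-SVP; on them electronic energies in the gas phase, barriers from the separated molecules. +2.7 kcal/mol: by so much this step's barrier moves from B3LYP-D3(BJ)/def2-SVP, 14.7 kcal/mol, to B3LYP-D3(BJ)/def2-TZVP, 17.4 kcal/mol. In its class, 131 steps computed alike, the same change comes to +3.6 kcal/mol in the median and to between +3.0 kcal/mol and +4.9 kcal/mol in eight of ten: this step lies under the lower end of that span. A next step of this class computed alike: its barrier at B3LYP-D3(BJ)/def2-SVP plus the class's median, give or take 1.3 kcal/mol, is what to expect at B3LYP-D3(BJ)/def2-TZVP: it held in eight of ten or more of these steps. For this step too the sum came within the allowance: 18.3 kcal/mol, 0.9 kcal/mol from its barrier at B3LYP-D3(BJ)/def2-TZVP; the allowance is the longer of the span's two sides, so a step beyond the span's nearer end can still lie within the allowance; with nothing added the two barriers lie 2.7 kcal/mol apart; this step is itself among the 131 steps counted.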